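On `C[c:7]1o[c:8](C)[cH:6][cH:5]1` the furan ring carbons C7 and C8 each carry a methyl group, and both are bonded to the ring oxygen. Next to them stand C5 and C6, each with one hydrogen, C5 bonded to C7 and C6 bonded to C8. On `c1coc(C[CH:3]=[O:9])c1` the aldehyde carbon C3 carries one hydrogen and a methylene group, and that methylene links it to a second furan ring. O9 is the aldehyde oxygen, double-bonded to C3, and it carries no group at all.

Which bonds change? The reaction as drawn is `C[c:7]1o[c:8](C)[cH:6][cH:5]1.c1coc(C[CH:3]=[O:9])c1>>C[C@@:7]12O[C@@:8](C)([CH:6]=[CH:5]1)[O:9][C@@H:3]2Cc1ccco1`. C7-C3 forms and C8-O9 forms: these are the two new bonds, and the reacting atoms make a ring of six atoms at the transition state. C3-O9 drops to a single bond, C7-C5 drops to a single bond, C6-C8 drops to a single bond, and C5-C6 rises to a double bond. The old ring oxygen ends up as a bridge between C7 and C8, and C3 and O9 make up a second bridge between the same two carbons.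

Where do the two paths part? Both make exactly these bonds, and they go by the names exo and endo. The exo path ends in `C[C@@:8]12[CH:6]=[CH:5][C@@:7](C)(O1)[C@@H:3](Cc1ccco1)[O:9]2`, the endo path in `C[C@@:8]12[CH:6]=[CH:5][C@@:7](C)(O1)[C@H:3](Cc1ccco1)[O:9]2`. The two products differ in the configuration at C3 alone, the carbon that bears the furylmethyl group.

What might tell the two paths apart? The forecaster reasoned that they would differ only in where the furylmethyl group on C3 would sit. The forecaster pictured that group under the diene on the endo path, over the carbons C5 and C6. The forecaster pictured it over the oxygen bridge on the exo path, with room to spare. The forecaster argued that the saturated methylene link would offer no true orbital contact with the diene. Tucking the group under the diene should carry a cost on the endo path, and dispersion should pay back part of that cost. The forecaster judged that this payback would keep the gap in check. The forecaster expected that the exo path would have the lower barrier.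

Here the level is ωB97M-V/def2-TZVP//B3LYP-D3(BJ)/def2-SVP in the gas phase, energies are told in electronic energy and a barrier is measured from the separated molecules, save where something else is named. The blind forecast that the exo path would have the lower barrier does not hold: the barrier in electronic energy above the separated molecules at ωB97M-V/def2-TZVP//B3LYP-D3(BJ)/def2-SVP in the gas phase on the exo path, 21.3 kcal/mol, is higher than that on the endo path, 17.8 kcal/mol. On the size of the gap, the blind forecast of 1.2 kcal/mol for the gap by which the exo path would lie below the other, both barriers taken in electronic energy above the separated molecules at ωB97M-V/def2-TZVP//B3LYP-D3(BJ)/def2-SVP in the gas phase, came out 4.7 kcal/mol too large.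

How do the two barriers stand side by side? In the calculation, the barrier in electronic energy above the separated molecules at ωB97M-V/def2-TZVP//B3LYP-D3(BJ)/def2-SVP in the gas phase of the endo path lies 3.5 kcal/mol below that of the exo path. The endo path is favoured over the exo path, of the paths computed.

Where along the path do the two transition states stand, and which new bond has moved on further? Bond orders are Wiberg bond orders in the IAO basis and charges are IAO charges, at B3LYP-D3(BJ)/def2-SVP. For the position on the path, the transition state is central in both paths. Of the two new bonds, at the exo transition state, C8-O9 is less advanced than C7-C3. The other path shows the same ordering: at the endo transition state, C7-C3 is further along than C8-O9. Side by side, the two paths are about the same in the share of its change in bond order that C7-C3 has made, the share of its change in bond order that C8-O9 has made, the charge on C7, the charge on C8, the charge on C3 and the charge on O9, all at the transition state.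

What of the overall step, from the separate molecules to the two products? For the two sides of the reaction, the reaction energy in electronic energy between the separate, relaxed molecules of the two sides at ωB97M-V/def2-TZVP//B3LYP-D3(BJ)/def2-SVP in the gas phase on the exo path, -3.2 kcal/mol, and that on the endo path, -4.0 kcal/mol, are about the same.

The method behind the geometries has its own pair of barriers, and the barrier in electronic energy above the separated molecules at B3LYP-D3(BJ)/def2-SVP in the gas phase on the endo path, 17.1 kcal/mol, is lower than that on the exo path, 20.4 kcal/mol.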